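Both reactions take apart the same skeleton. In `C[CH2:6][C:1](=O)[NH:3][CH:7]=[O:5]` and in `C[CH2:6][C:1](=O)[N:3](O)[CH:7]=[O:5]` a propanoyl group and a formyl group share the nitrogen N3, and the reacting atoms C6, C1, N3, C7 and H7 close a ring of five atoms at the saddle point. Between reactant and products C6-H7 forms, while C7-H7, C6-C1 and N3-C7 break. The products are carbon monoxide, ethane and an isocyanate, `[NH:3]=[C:1]=O` in one case and `O=[C:1]=[N:3]O` in the other. The single change is the group on N3, hydrogen or hydroxy. N3 is itself a reacting atom, the one whose bond to C7 breaks. How high is each barrier? Which bonds and which charges at the saddle point differ between the two members?

On the energies, barriers are counted from the reactant as the data set optimised it on its own; unless something else is named they are given in electronic energy, in the gas phase, at B3LYP-D3/TZVP. The energies are the RGD1 data set's own, at B3LYP-D3/TZVP; the set assigned each saddle point to its reaction with a trained classifier and reports no path followed from any of them at a DFT level; bond orders and charges are ours, at B3LYP-D3(BJ)/def2-SVP on the data set's geometries. The calculation gives this for the pair: from the hydrogen member to the hydroxy member the barrier in electronic energy at B3LYP-D3/TZVP in the gas phase (above the reactant as the data set optimised it on its own) goes up by 5.1 kcal/mol, from 94.0 kcal/mol to 99.1 kcal/mol. On the energy of the products, the reaction energy in electronic energy at B3LYP-D3/TZVP in the gas phase (between the molecules of the two sides, each as the data set optimised it on its own) for the hydroxy member, 38.0 kcal/mol, is higher than that for the hydrogen member, 24.3 kcal/mol.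

On the terms used for the saddle points, by bond order is meant the Wiberg bond order in the IAO basis, by charge the IAO charge, at B3LYP-D3(BJ)/def2-SVP on the data set's geometries. According to the calculation, the transition state is central in both members. The varied group stands on N3. The bond to ask about next is N3-C7, and the calculation finds that the share of its change in bond order that N3-C7 has made at the transition state of the hydrogen member, 48%, is larger than that at the transition state of the hydroxy member, 41%. C7 also holds the hydrogen H7 that goes to C6. For this bond the calculation finds that the share of its change in bond order that C7-H7 has made at the transition state of the hydroxy member, 58%, is larger than that at the transition state of the hydrogen member, 51%. The other two bonds of the ring that form or break do not involve N3 or C7 as a pair, and here the calculation finds that the two members are about the same in the share of its change in bond order that C6-H7 has made, the share of its change in bond order that C6-C1 has made, the charge on H7, the charge on C6 and the charge on C1, all at the transition state.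

The charges that remain are those on the two atoms of the breaking N3-C7 bond. At the substituted atom the calculation finds that the charge on N3 at the transition state of the hydrogen member, -0.40 e, is more negative than that at the transition state of the hydroxy member, -0.05 e. At its neighbour, the carbon that becomes carbon monoxide, it finds that the charge on C7 at the transition state of the hydroxy member, 0.17 e, is more negative than that at the transition state of the hydrogen member, 0.23 e. Which charge on C7 goes with the lower barrier?

In this pair the lower barrier in electronic energy at B3LYP-D3/TZVP in the gas phase goes with the more positive charge on C7 at the transition state.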